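`C=[C:3]=[CH2:5].C=C(C)[C:1](=O)[CH3:8]`

The bonds C5-C1, C8-C3 and C8-C1 are the ones to make and break in `C=[C:3]=[CH2:5].C=C(C)[C:1](=O)[CH3:8]>>C=C(C)[C:1](=O)[CH2:5][C:3](=C)[CH3:8]`. A class means here the same pattern of bonds that form, break or change their order, between the same elements; its members are steps of two public data sets, computed anew.

What are the two molecules? The first is allene, a chain of three carbons joined by two double bonds. C3 is its central carbon and bears no hydrogen. C5 is one of its two methylene ends, with two hydrogens, and the other methylene end carries no label.

The second molecule is a ketone. Its carbonyl carbon C1 bears the oxygen, an isopropenyl group and the methyl group C8, which has three hydrogens.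

What changes at C1? C8-C1 breaks, and the methyl group C8 is lost from the carbonyl carbon. C5-C1 forms on the same carbon. The oxygen and the isopropenyl group stay on C1 as drawn.

What changes at C3? C8-C3 forms, and the methyl group C8 is now attached to the central carbon of the allene. C5-C3 drops to a single bond. The double bond from C3 to the unlabelled methylene end stays as drawn.

How are the reacting atoms arranged at the saddle point? C1, C5, C3 and C8 form a ring of four atoms there, and its four sides are C5-C1, C5-C3, C8-C3 and C8-C1.

What does the step deliver? The two molecules become the single ketone `C=[C:3]([CH3:8])[CH2:5][C:1](=O)C(=C)C`. Its new feature is a methylene link, C5, between the carbonyl carbon C1 and C3, and C3 now bears a methyl group.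

Both barriers are electronic energies in the gas phase, counted from the separated molecules, on geometries from B3LYP-D3(BJ)/def2-SVP. 76.6 kcal/mol at M06-2X/def2-TZVP, 76.7 kcal/mol at ωB97M-V/def2-TZVP: this step's barrier moves by +0.1 kcal/mol between the two. Over 189 steps of the class, computed alike, that change has a median of +0.1 kcal/mol; its middle eight tenths run from -1.0 kcal/mol to +1.5 kcal/mol: this step lies inside that span. Between M06-2X/def2-TZVP and ωB97M-V/def2-TZVP the class's median move is small, +0.1 kcal/mol: on a next step of this class computed alike it is the allowance that counts: 1.4 kcal/mol around the barrier at M06-2X/def2-TZVP with the median added, as in eight of ten or more of these steps. For this step too the sum came within the allowance: 76.7 kcal/mol, 0.0 kcal/mol from its barrier at ωB97M-V/def2-TZVP; with nothing added the two barriers lie 0.1 kcal/mol apart; this step is itself among the 189 steps counted.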